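`CO[C:7](C)=[C:2]=O.C1CC1[CH:8]=[O:1]`

C7 of `CO[C:7](C)=[C:2]=O` carries a methoxy group and a methyl group, and it is double-bonded to C2, the middle carbon of the ketene, which ends in a terminal oxygen. C8 of `[O:1]=[CH:8]C1CC1` carries a cyclopropyl group and one hydrogen, and it is double-bonded to O1.

What has to change to reach the product? The product `CO[C@@:7]1(C)[C:2](=O)[O:1][C@@H:8]1C1CC1` contains a four-membered ring. C7-C8 forms and C2-O1 forms as new bonds, while C7-C2 drops to a single bond and C8-O1 drops to a single bond. The terminal oxygen stays on C2 as a carbonyl group, and the methoxy and methyl groups stay on C7.

What might one look for from these structures alone? The forecaster reasoned that C2 would be strongly electrophilic and that O1 would be the obvious nucleophile toward it. It reasoned that C7 would be the nucleophilic end of the ketene and that C8 would be its electrophilic partner. The forecaster argued that the oxygen lone pair could approach C2 with ease, whereas C7 and C8 would have to pyramidalize and rotate into alignment. C2-O1 was therefore expected to change before C7-C8. The forecaster pictured one barrier on a path in two stages, with oxygen attack in the first stage and ring closure in the second. The forecaster judged that the transition state would lie midway between reactants and product, counted over all the geometric progress. The forecaster argued that the methoxy group on C7 would temper the electrophilicity of C2. It assumed that the cyclopropyl group on C8 would offer no special activation of the aldehyde. The forecaster guessed a value for the barrier from the plain aldehyde and the absence of a Lewis acid.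

How is the climb to be counted? Energies are given in electronic energy at B3LYP-D3(BJ)/def2-SVP in the gas phase, unless something else is named, and a barrier is counted from the complex of the two partners. Bond orders are Wiberg bond orders in the IAO basis.

How high is the summit of the path? The calculation finds a barrier of 24.8 kcal/mol in electronic energy above the complex of the two partners at B3LYP-D3(BJ)/def2-SVP in the gas phase. Beside it stands a barrier of 27.5 kcal/mol in electronic energy above the complex of the two partners at ωB97M-V/def2-TZVP//B3LYP-D3(BJ)/def2-SVP in the gas phase. The blind forecast of 32.0 kcal/mol for the barrier in electronic energy above the complex of the two partners at B3LYP-D3(BJ)/def2-SVP in the gas phase was 7.2 kcal/mol too high.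

Where along the path does this saddle point lie? The transition state comes at 28% of the stretch of the path in which the bonds change. Now the two new bonds at that point. C2-O1 is further along than C7-C8 at the transition state. The blind forecast that the transition state would be central does not hold: judged by how far the bond changes have come, the transition state is early.

Beyond the saddle point, what is there to look at? The pair of new bonds is the place to watch, along with the energy that goes with them. At 49% of the stretch of the path in which the bonds change the electronic energy at B3LYP-D3(BJ)/def2-SVP in the gas phase is 20.1 kcal/mol above the complex of the two partners, with C7-C8 at 2.16 Å (bond order 0.53), C2-O1 at 1.44 Å (0.83).

What does the same pair look like close to the product end? At 98% of that stretch the energy is -8.4 kcal/mol, with C7-C8 at 1.61 Å (bond order 0.90), C2-O1 at 1.37 Å (1.01).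

Do the two new bonds change together or one after the other? The moment at which each has covered the midpoint of its change is the measure to read here. C2-O1 reaches half of its change at 27% of the stretch of the path in which the bonds change, and C7-C8 reaches half of its change at 44% of that stretch. The blind forecast that the path would run in two stages does not hold: along the path the bonds change in one stage. The forecast that C2-O1 would change before C7-C8 along the path has the numbers leaning its way: they put C2-O1 ahead, though not by enough on every measure for a firm call.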